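How high is the barrier of this rearrangement, when one saddle point can be quoted as several different numbers?

Let us take it slowly and read the drawing before anything else: `CC[C:1]#[C:8][C@@H:2](C)[O:5][CH:6]=[CH2:4]>>CC[C:1]([CH2:4][CH:6]=[O:5])=[C:8]=[CH:2]C`. On the left, C2 carries a methyl group and a hydrogen, and it is bonded to O5 and to the alkyne carbon C8. C1, at the other end of the triple bond, carries an ethyl group. O5 is also bonded to the vinyl group, whose carbons are C6 and the methylene end C4. On the right, C1 keeps its ethyl group and also holds C4, while C8 is the centre of the allene. So C4-C1 forms and O5-C2 breaks. C6-O5 rises to a double bond, C4-C6 drops to a single bond, C1-C8 drops to a double bond, and C2-C8 rises to a double bond. At the transition state the reacting atoms form a ring of six atoms.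

As drawn, from left to right, this step is a propargyl Claisen-type [3,3]-sigmatropic rearrangement to an allene. In the computed transition state, the group on the carbon losing its bond to oxygen is pseudo-equatorial: seen along the breaking bond, it lies farther than that carbon's hydrogen from the carbon beyond the oxygen; the pseudo-axial arrangement was not computed, so this barrier is that of the pseudo-equatorial arrangement alone and is not shown to be the reaction's lowest.

What would one look for in these structures? The forecaster reasoned that the barrier should sit a little above that of an ordinary vinyl ether going to an aldehyde. It expected the bending of the linear alkyne to cost energy at the transition state. It reasoned that the methyl group on C2 would ease cleavage of the carbon-oxygen bond and would roughly offset that cost. The forecaster reasoned that a strong carbonyl double bond and a new carbon-carbon single bond should outweigh the lost carbon-oxygen single bond and pi bond. It expected the change from alkyne to allene to give back some of that gain. The forecaster concluded that the step should end downhill.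

So we come to the climb itself. Unless something else is named, an energy here is an electronic energy at ωB97M-V/def2-TZVP on geometries from B3LYP-D3(BJ)/def2-SVP in the gas phase, and a barrier is counted from the reactant at its lowest located minimum. Begin with the bare electronic energy, where the calculation arrives at a barrier in electronic energy above the reactant at its lowest located minimum at ωB97M-V/def2-TZVP//B3LYP-D3(BJ)/def2-SVP in the gas phase that comes to 32.2 kcal/mol. The blind forecast of 29.0 kcal/mol for the barrier in electronic energy above the reactant at its lowest located minimum at ωB97M-V/def2-TZVP//B3LYP-D3(BJ)/def2-SVP in the gas phase came out 3.2 kcal/mol too low.

Now walk through the other kinds of energy, one at a time. The next stop is a barrier in electronic energy with zero-point energy above the reactant at its lowest located minimum at ωB97M-V/def2-TZVP//B3LYP-D3(BJ)/def2-SVP in the gas phase that comes to 30.4 kcal/mol. Enthalpy brings a barrier in enthalpy above the reactant at its lowest located minimum at ωB97M-V/def2-TZVP//B3LYP-D3(BJ)/def2-SVP in the gas phase that comes to 30.1 kcal/mol. The step then shows a barrier in free energy (harmonic, 1 atm) above the reactant at its lowest located minimum at ωB97M-V/def2-TZVP//B3LYP-D3(BJ)/def2-SVP in the gas phase that comes to 31.8 kcal/mol.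

One term needs explaining before we go on. The treatment of low modes after Grimme gives each vibration an entropy between that of a harmonic oscillator and that of a free rotor, the softer the vibration the closer to the rotor, while zero-point energy and enthalpy stay harmonic. With that treatment the calculation reaches a barrier in free energy (low modes after Grimme, 1 atm) above the reactant at its lowest located minimum at ωB97M-V/def2-TZVP//B3LYP-D3(BJ)/def2-SVP in the gas phase that comes to 31.1 kcal/mol. The standard state is the last thing to vary, and here we meet a barrier in free energy (harmonic, 1 M) above the reactant at its lowest located minimum at ωB97M-V/def2-TZVP//B3LYP-D3(BJ)/def2-SVP in the gas phase that comes to 31.8 kcal/mol. Its partner is a barrier in free energy (low modes after Grimme, 1 M) above the reactant at its lowest located minimum at ωB97M-V/def2-TZVP//B3LYP-D3(BJ)/def2-SVP in the gas phase that comes to 31.1 kcal/mol.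

You should also ask where the count begins. The path has a starting point of its own, and from there the calculation has a barrier in electronic energy above the minimum at the reactant end of the path at ωB97M-V/def2-TZVP//B3LYP-D3(BJ)/def2-SVP in the gas phase that comes to 30.8 kcal/mol.

Last, look at where the step leads. The step ends in a reaction energy in electronic energy between the minima at the two ends of the path at ωB97M-V/def2-TZVP//B3LYP-D3(BJ)/def2-SVP in the gas phase that comes to -18.9 kcal/mol. It shows a reaction energy in electronic energy between the minima at the two ends of the path at B3LYP-D3(BJ)/def2-SVP in the gas phase that comes to -20.7 kcal/mol. It also has a reaction energy in electronic energy between the separate, relaxed molecules of the two sides at ωB97M-V/def2-TZVP//B3LYP-D3(BJ)/def2-SVP in the gas phase that comes to -17.9 kcal/mol. The blind forecast of -13.0 kcal/mol for the reaction energy in electronic energy between the separate, relaxed molecules of the two sides at ωB97M-V/def2-TZVP//B3LYP-D3(BJ)/def2-SVP in the gas phase came out 4.9 kcal/mol too high.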